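Let us put the step on the board: `C[C@H:4]1[CH:3]=[C:9](c2ccccc2)[CH2:5][O:2][C:6]1=O>>C/[CH:4]=[CH:3]\[C:9](c1ccccc1)=[CH2:5].O=[C:6]=[O:2]`. We begin with the ring on the left, which has six atoms as drawn. C4 carries a methyl group and stands next to the carbonyl carbon C6. O2 joins C6 to the methylene carbon C5. C9 carries the phenyl group and is bonded to C5, and its drawn double bond runs to C3, which links back to C4. So every reacting atom sits in the ring, and the methyl and phenyl groups stand on two of them.

Now we read across the arrow. Two bonds break, C4-C6 and C5-O2, and these two cuts release C6 with both its oxygens. C4-C3 rises to a double bond, C9-C5 rises to a double bond, and C3-C9 drops to a single bond. O2-C6 rises to a double bond. As drawn, from left to right, this step is a retro-hetero-Diels-Alder loss of carbon dioxide from a 3,6-dihydro-2-pyranone to a diene.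

The saddle point and the minima on both sides were optimised at B3LYP-D3(BJ)/def2-SVP, and M06-2X/6-31G(d) and PBE0-D3(BJ)/def2-TZVP are single points on those geometries. That puts three levels on the board for one step. What does each give for the climb to the saddle point? What does each give for the gap between the ring and the two separated products? And how far does each single point stand from the geometry's own level?

Unless something else is named, an energy here is an electronic energy at B3LYP-D3(BJ)/def2-SVP in the gas phase, and a barrier is counted from the reactant at its lowest located minimum. We take the climb from the ring to the saddle point. The geometry's own level gives a barrier in electronic energy above the reactant at its lowest located minimum at B3LYP-D3(BJ)/def2-SVP in the gas phase that comes to 46.5 kcal/mol. Of the single points, the calculation has a barrier in electronic energy above the reactant at its lowest located minimum at M06-2X/6-31G(d)//B3LYP-D3(BJ)/def2-SVP in the gas phase that comes to 55.5 kcal/mol. Beside it stands a barrier in electronic energy above the reactant at its lowest located minimum at PBE0-D3(BJ)/def2-TZVP//B3LYP-D3(BJ)/def2-SVP in the gas phase that comes to 49.2 kcal/mol.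

Now the two sides of the arrow, with the diene and carbon dioxide apart from each other. For this pair against the ring, the optimised structures carry a reaction energy in electronic energy between the separate, relaxed molecules of the two sides at B3LYP-D3(BJ)/def2-SVP in the gas phase that comes to 4.0 kcal/mol. The first single point has a reaction energy in electronic energy between the separate, relaxed molecules of the two sides at M06-2X/6-31G(d)//B3LYP-D3(BJ)/def2-SVP in the gas phase that comes to 9.4 kcal/mol. The second has a reaction energy in electronic energy between the separate, relaxed molecules of the two sides at PBE0-D3(BJ)/def2-TZVP//B3LYP-D3(BJ)/def2-SVP in the gas phase that comes to 5.9 kcal/mol.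

Last, we set the barrier from each single point beside the barrier from the geometry's own level, in the same order. Going from B3LYP-D3(BJ)/def2-SVP to M06-2X/6-31G(d)//B3LYP-D3(BJ)/def2-SVP, in electronic energy in the gas phase, raises the barrier, counted from the reactant at its lowest located minimum, by 9.0 kcal/mol. In the same way, going from B3LYP-D3(BJ)/def2-SVP to PBE0-D3(BJ)/def2-TZVP//B3LYP-D3(BJ)/def2-SVP, in electronic energy in the gas phase, raises the barrier, counted from the reactant at its lowest located minimum, by 2.7 kcal/mol.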